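The bonds of this step change within a ring of five reacting atoms at the saddle point, and the reaction as drawn, with those atoms labelled, is `FC(F)(F)c1cccc([C:6]#[N+:9][O-:1])c1.COC(=O)[C:7]#[C:5]C(F)(F)F>>COC(=O)[c:7]1[c:6](-c2cccc(C(F)(F)F)c2)[n:9][o:1][c:5]1C(F)(F)F`. As drawn, from left to right, this step is a 1,3-dipolar cycloaddition of a nitrile oxide to an alkyne.

Three of the five atoms, C6, N9 and O1, belong to the nitrile oxide, `[O-:1][N+:9]#[C:6]c1cccc(C(F)(F)F)c1`. There C6 is joined to N9 by a triple bond, and N9 is joined to O1 by a single bond. N9 carries a formal positive charge and O1 a formal negative charge. C6 also bears a benzene ring, which has a trifluoromethyl group at a meta position, counted from the ring carbon attached to C6.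

The remaining two, C7 and C5, are the carbons of the triple bond in the alkyne, `COC(=O)[C:7]#[C:5]C(F)(F)F`. The two ends of that triple bond carry different groups: C7 bears a methyl ester group, attached through its carbonyl carbon, and C5 bears a trifluoromethyl group. Neither alkyne carbon carries a hydrogen atom.

Two bonds form. C6-C7 joins the carbon of the nitrile oxide to the alkyne carbon that bears the ester group, and O1-C5 joins the oxygen of the nitrile oxide to the alkyne carbon that bears the trifluoromethyl group. As drawn, C6-N9 drops from a triple bond to a double bond, and C7-C5 does likewise. N9-O1 is drawn as a single bond on both sides, and the formal charges on N9 and O1 are absent from the product.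

The product, `COC(=O)[c:7]1[c:6](-c2cccc(C(F)(F)F)c2)[n:9][o:1][c:5]1C(F)(F)F`, has one new ring, closed by C6-C7 and O1-C5, in which C6 now bears the aryl group, C7 the ester group and C5 the trifluoromethyl group.

In this class two molecules meet at the saddle point; level, geometries and harmonic frequencies: B3LYP-D3(BJ)/def2-SVP, gas phase; both barriers count from the separated molecules. Vibrations keep half a quantum each even at absolute zero: the zero-point energy; its change on the way to the saddle point goes into the barrier. A correction of +0.5 kcal/mol leads from 3.3 kcal/mol in electronic energy to 3.8 kcal/mol with zero-point energy. Over 118 counted reactions of the class: a median of +0.6 kcal/mol, +0.3 kcal/mol to +1.0 kcal/mol for four in five. Adding 0.6 kcal/mol to the electronic barrier of each of these reactions gave the one with zero-point energy to within 0.4 kcal/mol in at least four cases in five: the margin to keep. Here: 3.3 kcal/mol plus 0.6 kcal/mol makes 3.9 kcal/mol, against 3.8 kcal/mol computed: 0.1 kcal/mol apart, inside the margin.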